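Read the groups at the reacting atoms off the drawing: `CO[C:7]1=[C:5](C)[C@H:6]2CC[C@@H:2]1[C:8]2=[O:4]>>CO[C:7]1=[CH:2]CC[CH:6]=[C:5]1C.[C-:8]#[O+:4]`. As drawn, from left to right, this step is a cheletropic loss of carbon monoxide from a cyclic ketone to a diene.

What is the reactant? In `CO[C:7]1=[C:5](C)[C@H:6]2CC[C@@H:2]1[C:8]2=[O:4]`, C8 carries O4 as a carbonyl group and bridges C2 and C6, each of which bears one hydrogen. Two further links join C2 and C6: a chain of two methylene groups, and the link through C7 and C5, which share a double bond. C7 stands next to C2 and carries a methoxy group; C5 stands next to C6 and carries a methyl group.

What forms from it? The diene `COC1=CCCC=C1C` is a six-membered ring with two double bonds, and `[C-]#[O+]` is the carbon monoxide.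

Which bonds change? Two bonds break, C6-C8 and C2-C8, and C8 departs with O4. C8-O4 is drawn double in the ketone and triple in the carbon monoxide. C6-C5 rises to a double bond, C7-C2 rises to a double bond, and C5-C7 drops to a single bond.

The geometries are those optimised in the gas phase, and a solvent model enters by single-point energies on them; barriers are heights above the reactant at its lowest located minimum; all barriers rest on electronic energies from B3LYP-D3(BJ)/def2-SVP. In the gas phase this step's barrier is 33.6 kcal/mol; in a conductor-like polarizable continuum model of acetonitrile it is 35.5 kcal/mol, a shift of +1.9 kcal/mol with the change of medium. With 453 steps of this class counted, this change of medium moves the barrier by +1.9 kcal/mol in the median; +1.0 kcal/mol to +2.4 kcal/mol covers eight of ten steps; this step is one of the counted; it lies within that span. Should a further step of the class come up, the barrier in the conductor-like model of acetonitrile is estimated as the one in the gas phase plus 1.9 kcal/mol; the margin on that is 0.9 kcal/mol, the span's greatest distance from the median; no error of a continuum model is in that margin, only the spread of the shift. For the step at hand, 33.6 kcal/mol plus 1.9 kcal/mol gives 35.5 kcal/mol, the very value computed in the conductor-like model of acetonitrile, to the tenth; had nothing been added, 1.9 kcal/mol would lie between the two.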